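A: Bonds to make and break in `COC[C:2]1=[C:6](C)[CH2:4][S:8](=O)(=O)[CH2:5]1>>COC[C:2]([C:6](C)=[CH2:4])=[CH2:5].O=[S:8]=O`: C4-S8 and C5-S8 have to break, and no new connection between atoms has to be made.

B: Then what happens among the carbons?

A: C4-C6 rises to a double bond and C2-C5 rises to a double bond. C6-C2 drops to a single bond.

B: Let me read the reactant properly. What does the ring of `COCC1=C(C)CS(=O)(=O)C1` contain?

A: Five atoms: C2, C6, C4, S8 and C5. S8 carries two oxo oxygens and is joined to the methylene carbons C4 and C5. C4 is joined to C6, C5 is joined to C2, and C2 and C6 share the ring's double bond.

B: Where are the substituents?

A: C6 bears the methyl group and C2 bears the methoxymethyl group. Both groups pass into the product unchanged.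

B: What becomes of the sulfur?

A: S8 leaves with its two oxygens as `O=S=O`, sulfur dioxide, and its two carbon neighbours stay behind.

B: And the carbon product?

A: It is `[CH2:4]=[C:6](C)[C:2](=[CH2:5])COC`, an open chain and a conjugated diene. C4 and C5 are its two methylene ends, each still with two hydrogens, while C2 and C6 stand in the middle, linked by a single bond.

B: Does all of that belong to the same step?

A: Yes, one saddle point connects `COCC1=C(C)CS(=O)(=O)C1` with the two products.

B: How high is that saddle point?

A: Energies are electronic, at B3LYP-D3(BJ)/def2-SVP; the barrier is counted from the minimum at the reactant end of the path; each number in a solvent rests on single points at the gas-phase geometries and is set against the gas phase; 0.5 kcal/mol or less counts as about the same. For this step the calculation finds a barrier of 21.9 kcal/mol in the gas phase.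

B: In the conductor-like model acetonitrile raises the barrier by 1.7 kcal/mol and toluene raises it by 1.0 kcal/mol.

A: In SMD acetonitrile raises the barrier by 1.7 kcal/mol and toluene raises it by 0.9 kcal/mol.

B: Which of the two continuum models is used, the conductor-like one or SMD, moves the barrier by no more than 0.5 kcal/mol for either solvent.

A: The charges are IAO charges.

B: The labelled atoms as drawn are the ring carbons C2, C4, C5 and C6 and the sulfur S8, and at them C4-S8 and C5-S8 break, C4-C6 and C2-C5 rise to double bonds, and C6-C2 drops to a single bond.

A: At the transition state the labelled atoms bear 0.65 e less charge, signs aside, than at the reactant end of the path. Of every 100 steps computed alike whose labelled atoms bear over 0.10 e less charge, signs aside, at the transition state, acetonitrile in the conductor-like model lowers the barrier in 31, leaves it about the same in 36 and raises it in 33: this step is one of the 33 with the higher barrier; in SMD acetonitrile raises this step's barrier. B3LYP-D3(BJ)/def2-SVP puts this step's gas-phase barrier too low: on the same geometries ωB97M-V/def2-TZVP gives 36.1 kcal/mol.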